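`C[Si](C)(C)O[C@H:4]1[CH2:3][N:8](C)[C:1]1=O`

Two ring bonds have to be given up in this step: C4-C1 breaks and C3-N8 breaks. No new bond between previously unjoined atoms is needed. In the reactant `C[Si](C)(C)O[C@H:4]1[CH2:3][N:8](C)[C:1]1=O` the atoms C1, C4, C3 and N8 make up a four-membered ring; C1 carries the carbonyl oxygen, N8 a methyl group, C4 the trimethylsilyloxy group, and C3 is a methylene carbon. Once the two bonds are gone, the ring has come apart into two pieces. The pair N8 and C1 stays joined and leaves as methyl isocyanate, `C[N:8]=[C:1]=O`; here N8-C1 rises to a double bond. The pair C4 and C3 stays joined as well and leaves as the silyl vinyl ether `C[Si](C)(C)O[CH:4]=[CH2:3]`; here C4-C3 rises to a double bond. The whole change reads `C[Si](C)(C)O[C@H:4]1[CH2:3][N:8](C)[C:1]1=O>>C[N:8]=[C:1]=O.C[Si](C)(C)O[CH:4]=[CH2:3]`.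

For this case the saddle point and the minima on both sides of it were optimised at B3LYP-D3(BJ)/def2-SVP in the gas phase. The three other levels considered below enter as single points on those same structures. What the case can show is therefore limited to one matter. How high is the cost of opening the ring in this way, and by how much does the answer differ when the energy is evaluated at another level? Nothing beyond these four levels and this one saddle point is addressed.

A convention is needed at this point: energies are given in electronic energy at B3LYP-D3(BJ)/def2-SVP in the gas phase, unless something else is named, and a barrier is counted from the reactant at its lowest located minimum.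

The differences are taken in turn, starting from the level of the geometry. To begin the series, in electronic energy in the gas phase, the change from B3LYP-D3(BJ)/def2-SVP to B3LYP/6-31G(d)//B3LYP-D3(BJ)/def2-SVP lowers the barrier, counted from the reactant at its lowest located minimum, by 1.5 kcal/mol. For the next level in the series, in electronic energy in the gas phase, the change from B3LYP-D3(BJ)/def2-SVP to M06-2X/def2-TZVP//B3LYP-D3(BJ)/def2-SVP raises the barrier, counted from the reactant at its lowest located minimum, by 1.6 kcal/mol. For the remaining level, in electronic energy in the gas phase, the change from B3LYP-D3(BJ)/def2-SVP to ωB97X-D/def2-SVP//B3LYP-D3(BJ)/def2-SVP raises the barrier, counted from the reactant at its lowest located minimum, by 8.0 kcal/mol.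

With the differences stated, the absolute values can be set out in the same order of levels. The reference value for the cleavage of the ring is a barrier of 57.5 kcal/mol in electronic energy above the reactant at its lowest located minimum at B3LYP-D3(BJ)/def2-SVP in the gas phase. The single-point evaluation that comes next in the series yields a barrier of 56.0 kcal/mol in electronic energy above the reactant at its lowest located minimum at B3LYP/6-31G(d)//B3LYP-D3(BJ)/def2-SVP in the gas phase. The third entry for the same saddle point is a barrier of 59.1 kcal/mol in electronic energy above the reactant at its lowest located minimum at M06-2X/def2-TZVP//B3LYP-D3(BJ)/def2-SVP in the gas phase. The fourth entry is a barrier of 65.5 kcal/mol in electronic energy above the reactant at its lowest located minimum at ωB97X-D/def2-SVP//B3LYP-D3(BJ)/def2-SVP in the gas phase.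

What does the separation into the isocyanate and the vinyl ether cost once both fragments have relaxed on their own? At the level of the geometries the calculation finds a 16.5 kcal/mol reaction energy in electronic energy between the separate, relaxed molecules of the two sides at B3LYP-D3(BJ)/def2-SVP in the gas phase. The second level of the series has an 11.6 kcal/mol reaction energy in electronic energy between the separate, relaxed molecules of the two sides at B3LYP/6-31G(d)//B3LYP-D3(BJ)/def2-SVP in the gas phase. The third level assigns the fragmentation a 12.8 kcal/mol reaction energy in electronic energy between the separate, relaxed molecules of the two sides at M06-2X/def2-TZVP//B3LYP-D3(BJ)/def2-SVP in the gas phase. The series closes with a 22.0 kcal/mol reaction energy in electronic energy between the separate, relaxed molecules of the two sides at ωB97X-D/def2-SVP//B3LYP-D3(BJ)/def2-SVP in the gas phase.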